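A: All the forecaster could see were the structures, the bonds that change, the level, the medium and what was asked; it could see no number of the calculation. The step as drawn is `[C@@H]1(NCC1)COc1cn[c:6]([CH:1]=[CH2:2])cc1.C1CCC[CH:8]C1>>c1[c:6](ncc(c1)OC[C@@H]1CCN1)[CH:1][CH2:2][CH:8]1CCCCC1`.

B: What class is that?

A: The step is an attack of a carbon radical on the methylene end of a vinyl arene.

B: Read the structures for me.

A: C1 and C2 are the vinyl carbons, and C1 stands on C6 of the pyridine ring, next to the ring nitrogen. The ring also bears an ether oxygen, which links through a methylene group to an azetidine ring. C8 is the radical carbon of the cyclohexyl radical. C2-C8 forms, and C2-C1 drops to a single bond.

B: What did the forecaster make of the electrons?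

A: The forecaster expected the unpaired electron to land on C1 with delocalisation into the pyridine ring. It reasoned that the nucleophilic cyclohexyl radical and the electron-withdrawing pyridine ring would make a favourable polar match. It expected the step to be clearly exothermic.

B: And the transition state?

A: The forecaster reasoned that such a step would have an early transition state with a long forming bond.

B: What about the barrier?

A: It reasoned that the electronic energy alone would give only part of the barrier. The loss of a weak dispersion attraction between the partners should add to it, though much of that contact should persist at the saddle point. The stiffening of soft intermolecular modes should add a free energy penalty as well.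

B: On what footing do the numbers stand?

A: The origin of both energies and geometries is a neural network potential, OrbMol v2. Gas-phase free energy (298 K, 1 atm, low modes treated after Grimme) is meant, counted from the two partners' complex.

B: How high is the climb?

A: The calculation gives the step an 8.7 kcal/mol barrier. The blind forecast of 7.5 kcal/mol for the barrier lies 1.2 kcal/mol under the calculated value. The barrier starts from one conformer and arrangement of the partners, and a lower one is not ruled out.

B: And the two sides of the step against each other?

A: They come with a -26.3 kcal/mol reaction energy from one end of the path to the other.

B: Now the vinyl carbons.

A: The vinyl bond shows C2-C1 of length 1.33 Å at the reactant end of the path, then C2-C1 measuring 1.35 Å in the transition state, then C2-C1 measuring 1.49 Å in the path's last minimum. The bond to the ring shows a C1-C6 separation of 1.47 Å at the start of the path, C1-C6 measuring 1.46 Å at the saddle point and C1-C6 measuring 1.41 Å at the product end of the path.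

B: And the new bond?

A: The new bond shows C2-C8 measuring 1.54 Å at the path's end. Between the partners the calculation finds a C2-C8 separation of 2.35 Å at the saddle. The forecast of 2.32 Å for C2-C8 is 0.03 Å shorter than the calculated value. The potential was trained to match ωB97M-V in def2-TZVPD.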